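`Cl/[CH:7]=[CH:6]/[CH:5]=[CH:8]/CCC/[CH:2]=[CH:4]/Cl`

As drawn, the open chain carries a chlorine on C7 and another on C4, so both of these reacting carbons bear a halogen and a hydrogen. C6 and C5 bear hydrogen only and stand between the double bonds C7-C6 and C5-C8. C2 is doubly bonded to C4. C8 and C2 each carry a hydrogen and are linked to each other through a chain of three methylene groups. The reaction as drawn is `Cl/[CH:7]=[CH:6]/[CH:5]=[CH:8]/CCC/[CH:2]=[CH:4]/Cl>>Cl[C@@H:7]1[CH:6]=[CH:5][C@@H:8]2CCC[C@@H:2]2[C@H:4]1Cl`.

As drawn, from left to right, this step is an intramolecular Diels-Alder reaction.

Two bonds form, C7-C4 and C8-C2. C6-C5 rises to a double bond, while C7-C6, C5-C8 and C4-C2 each drop to a single bond. The product as drawn holds a six-membered ring fused to a five-membered ring. At the transition state of this path the ring fusion is cis.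

From these structures the forecaster reasoned that the chlorines would polarise neither double bond strongly. It expected a barrier close to that of a plain hydrocarbon cycloaddition. It reasoned that the tie between the reacting ends would lower that barrier a little and that closing the five-membered ring would raise it somewhat. The forecaster expected C8-C2 to change before C7-C4 because the chain would hold C8 and C2 close and the bond would join two carbons free of chlorine. It thought that C7-C4 would lag between its two chlorine-bearing carbons. The transition state should be a single saddle of central character, with both bonds partly formed. The path should run in one stage, with no intermediate.

Energies now enter the account, and here unless something else is named, an energy here is an electronic energy at B3LYP-D3(BJ)/def2-SVP in the gas phase and a barrier is counted from the minimum at the reactant end of the path. Bond orders are Wiberg bond orders in the IAO basis.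

The atoms to watch along the path are the two pairs that must bond, C7 with C4 and C8 with C2. 4% into the stretch of the path in which the bonds change, the electronic energy at B3LYP-D3(BJ)/def2-SVP in the gas phase stands at 12.0 kcal/mol above the minimum at the reactant end of the path; C7-C4 is 2.68 Å long (bond order 0.06), C8-C2 is 2.61 Å long (0.06).

Where does the transition state lie? 45% of the stretch of the path in which the bonds change lies before the transition state.

How high is that transition state? The calculation gives a 27.2 kcal/mol barrier at ωB97M-V/def2-TZVP//B3LYP-D3(BJ)/def2-SVP in the gas phase, in electronic energy, above the minimum at the reactant end of the path. Beside it stands a 22.6 kcal/mol barrier at B3LYP-D3(BJ)/def2-SVP in the gas phase, in electronic energy, above the minimum at the reactant end of the path. The blind forecast of 26.0 kcal/mol for the barrier in electronic energy above the minimum at the reactant end of the path at B3LYP-D3(BJ)/def2-SVP in the gas phase turned out 3.4 kcal/mol too high. On the character of this saddle point, the blind forecast that the transition state would be central does not hold: at the transition state the two forming bonds stand, on average, at 36% of their change in bond order; under 40% counts as early and over 60% as late, so it is early; the per cent of the stretch measures something else, the place on the way.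

Do C7-C4 and C8-C2 change together or one after the other? The blind forecast that C8-C2 would change before C7-C4 along the path does not hold: along the path C8-C2 and C7-C4 change together. For the two bonds taken singly, C7-C4 reaches half of its change at 54% of the stretch of the path in which the bonds change, and C8-C2 reaches half of its change at 53% of that stretch. For the overall course of the path, the blind forecast that the path would run in one stage holds: the path has a single stage.

The same two bonds, C7-C4 and C8-C2, are the ones to read once more. 99% into the stretch of the path in which the bonds change, the electronic energy at B3LYP-D3(BJ)/def2-SVP in the gas phase stands at 19.8 kcal/mol below the minimum at the reactant end of the path; C7-C4 is 1.67 Å long (bond order 0.93), C8-C2 is 1.68 Å long (0.92).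

The path goes on beyond the point at 99% of that stretch: the energy there is still 17.5 kcal/mol above the minimum at the product end of the path. The step has a reaction energy of -37.3 kcal/mol at B3LYP-D3(BJ)/def2-SVP in the gas phase, in electronic energy, between the minima at the two ends of the path.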